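Beside the moving part stand a chlorophenyl ring on one side and a fused bicycle on the other, as the drawing gives them: `n1c[n:2][c:3](-[c:7]2[c:1]([Cl:8])ccc[cH:6]2)[c:4]2c1n(c(=O)[nH:9]2)-c1ccc(cc1F)F`. The bond that turns is C3-C7, which joins C3 of the bicycle to C7 of the chlorophenyl ring. Of the four atoms beside the axis, C4 belongs to a fused ring, N2 is bare, C1 bears a chlorine and C6 bears a hydrogen. The difluorophenyl ring on a nitrogen of the bicycle and the carbonyl lie away from this bond. The step is the passage of two linked aromatic rings through a common plane. The answer takes two steps, a forecast from the drawing alone and then the calculation. A neural network potential named OrbMol v2 supplied the coordinates and energies.

The forecaster looked at the flanks of C3 and judged that N2, carrying only a lone pair, took up little room, while C4 brought the ring nitrogen bearing H9 into play. In the flat form in question, the forecaster placed the chlorine on C1 against N2 and H6 on C6 toward the H9 side, and reasoned that this was the cheaper flat arrangement, because the bulky chlorine met only a lone pair. The forecaster still charged a cost for that contact, as the electron density of the crowded chlorine repelled the nitrogen lone pair. On the other side, the forecaster thought the fused ring splayed its substituent outward, leaving H6 and H9 near each other without a severe clash, and counted recovered conjugation between the rings against part of the strain. The difluorophenyl group and the carbonyl were taken as spectators. The start was pictured as clearly twisted, held from planarity by the ortho chlorine yet kept from perpendicular by conjugation and the small lone-pair flank. The barrier was judged modest, beneath that of an ortho-chloro biphenyl, as a lone pair stood where a hydrogen would otherwise sit.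

Geometry comes first in the account of the calculation. At the saddle point the angle between the two ring planes comes to 1°; it is about 60° before the turn and about 60° after the turn. The forecast of 55° for the twist at the start was about 5° too narrow. At the transition state C4 faces C6 and N2 faces C1. At the saddle point the torsion C4-C3-C7-C1 comes to -179°. H9 sits on the ring nitrogen bonded to C4, H6 sits on C6, and Cl8 sits on C1. Where C4 passes C6, the nearest approach is H9···H6 at 1.74 Å. Where N2 passes C1, the nearest approach is N2···Cl8 at 2.85 Å. Two further readings complete the geometry. C3-C7 goes from 1.48 Å before the turn to 1.49 Å at the transition state and to 1.48 Å after the turn. The angle C3-C7-C1 reads 125° in the transition structure, against 123° before the turn and 122° after the turn. The potential stands in for ωB97M-V with def2-TZVPD. The energies follow. The scale is gas-phase electronic energy, from the first minimum. The calculation shows a barrier of 8.8 kcal/mol. The path was traced from a single initial conformer. For the barrier the guess came to 5.0 kcal/mol, 3.8 kcal/mol too low. The end lies at 0.1 kcal/mol against the start, which counts as level. A second flat form, C4 beside C1, was left out.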